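On seeing the two structures, the forecaster thought of an insertion: a carbon-carbon double bond would push itself into a carbon-carbon single bond. Let me put the molecules in front of you before we go on with that reasoning. Partner A is `[CH3:2][CH:5]=O`, which bears C2 and C5, and partner B is `[CH2:1]=[C:8](O)O`, which bears C1 and C8. The whole step, with its labels, is `O[C:8](O)=[CH2:1].O=[CH:5][CH3:2]>>O=[CH:5][CH2:1][C:8](O)(O)[CH3:2]`.

Read the drawing slowly. C1 is the methylene end of the double bond. C8 is the other end and carries the two hydroxyl groups. C5 is the carbonyl carbon, and C2 is the methyl carbon attached to it. In the product `[CH3:2][C:8](O)(O)[CH2:1][CH:5]=O` the methyl carbon is attached to C8. What has to happen, then? C1-C5 forms, C8-C2 forms, C2-C5 breaks, and C8-C1 drops to a single bond. The four reacting carbons make up a ring of four atoms at the saddle point.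

Now back to the forecaster, who saw these structures alone. The forecaster reasoned that a four-centre exchange of this kind should be an unfavourable arrangement for a purely organic framework. It reasoned that no lone pair could ease the travelling methyl group, so that the group would have to pass through a bridged arrangement short of electrons. The forecaster thought that the two hydroxyl groups would push charge toward C1 and so would help the attack on C5, with the carbonyl oxygen expected to take up some of that charge. It reasoned that the same donation should make C8 a poor place for the incoming methyl group, so that the two parts of the process would pull against each other. A very high barrier was therefore expected. On the geometry, the forecaster judged the attack of C1 on C5 to be the favourable part, so that this contact should be the tighter of the two new ones. The methyl transfer onto C8 was expected to show the longer contact. And where along the path? The forecaster argued that making and breaking would balance around the ring and that the product would not lie strongly below the reactants, so the saddle point should sit near the middle.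

Now to the calculation, starting with the geometry. Which new contact do you look at to begin with? Take the methyl transfer: the optimised saddle point has C8-C2 measuring 2.36 Å at the transition state. The forecast of 2.25 Å for C8-C2 was 0.11 Å too short, which counts as a hit. The other new contact appears as C1-C5 measuring 1.57 Å, to be set beside C1-C5 measuring 1.51 Å at the product end of the path. For this second distance, the blind forecast of 2.10 Å for C1-C5 at the transition state was 0.53 Å too long. The bond that has to go is found as C2-C5 measuring 1.96 Å.

How far has each bond come? You need a convention for that: the bond orders are of Wiberg's kind, in the IAO basis, at B3LYP-D3(BJ)/def2-SVP. On that scale C1-C5 has made 87% of its change in bond order at the transition state, while C8-C2 has made 22% of its change in bond order. For the breaking bond, C2-C5 has made 47% of its change in bond order. The mean is worth having too: on average the three forming and breaking bonds stand at 52% of their change in bond order. As to where the saddle point lies, the blind forecast that the transition state would be central holds: the transition state is central.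

Only the height remains. A word on bookkeeping before you see it: barriers are counted from the complex of the two partners; unless something else is named they are given in electronic energy, in the gas phase, at ωB97M-V/def2-TZVP//B3LYP-D3(BJ)/def2-SVP. How high is the climb? The computed path has a barrier in electronic energy above the complex of the two partners at ωB97M-V/def2-TZVP//B3LYP-D3(BJ)/def2-SVP in the gas phase that comes to 60.6 kcal/mol. The blind forecast of 60.0 kcal/mol for the barrier in electronic energy above the complex of the two partners at ωB97M-V/def2-TZVP//B3LYP-D3(BJ)/def2-SVP in the gas phase was 0.6 kcal/mol too low, which counts as a hit.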